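`C[C:5]#[N+:1][CH2-:2].COC(=O)O[CH:8]=[CH2:4]>>COC(=O)O[C@H:8]1[CH2:2][N:1]=[C:5](C)[CH2:4]1`

`[CH:5]#[N+:1][CH2-:2].COC(=O)O[CH:8]=[CH2:4]>>COC(=O)O[C@H:8]1[CH2:2][N:1]=[CH:5][CH2:4]1`

Taken from left to right as drawn, each of the two reactions is a 1,3-dipolar cycloaddition of a nitrile ylide to an alkene.

The single change between the two reactions is the group on C5, a methyl group in the methyl member and a hydrogen atom in the hydrogen member. The left-hand side of each reaction holds two separate molecules. One is the nitrile ylide, in which C5 is triply bonded to N1 and N1 is singly bonded to the methylene carbon C2, with a formal positive charge on N1 and a formal negative charge on C2. The other is the alkene, whose double bond joins the methylene carbon C4 to C8, and C8 carries a methyl carbonate group through an oxygen atom. The right-hand side holds one neutral molecule, a five-membered ring of C8, C2, N1, C5 and C4. Two bonds form, C5-C4 and C2-C8. C4-C8 drops to a single bond, and the carbon-nitrogen triple bond of the ylide is a carbon-nitrogen double bond in the ring. No pair of atoms bonded on the left-hand side is parted on the right-hand side. The varied group stands directly on C5 on both sides: on the triply bonded end of the ylide, then on the ring carbon of the carbon-nitrogen double bond. C5 is thus itself an atom whose bonds change, as one end of the new C5-C4 bond.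

Either member's reaction energy is a difference between the separate, relaxed molecules of the two sides: right-hand side less left-hand side; structures are not part of the comparison: reactants and products are those optimised at B3LYP-D3(BJ)/def2-SVP for both levels; neither the kind of energy nor the medium changes: each number is an electronic reaction energy in the gas phase; two reaction energies within 1.0 kcal/mol of each other are too close to call; otherwise the more negative one is named as the lower.

Taken at B3LYP/def2-SVP, the reaction energy is -66.8 kcal/mol in the methyl member's case and -65.8 kcal/mol in the hydrogen member's; neither is named as the lower, since 1.0 kcal/mol is too close to call.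

At B3LYP-D3(BJ)/def2-SVP, -73.0 kcal/mol is computed as the reaction energy of the methyl member, -71.3 kcal/mol as that of the hydrogen member: the methyl member is lower in reaction energy by 1.7 kcal/mol.

Run the hydrogen member's reaction forwards and the methyl member's backwards, on paper: the energy of that exchange is the hydrogen member's reaction energy less the methyl member's.

As the level changes, the methyl member's reaction energy shifts by -6.2 kcal/mol, the hydrogen member's by -5.5 kcal/mol; with its sign, the difference is +1.0 kcal/mol before and +1.7 kcal/mol after the change, 0.7 kcal/mol apart.

For 328 counted pairs from 315 reactions of the class, a reaction energy shifts by 7.4 kcal/mol in the median, a difference by 0.7 kcal/mol (sizes only); eight in ten differences change by 1.3 kcal/mol at most; for the 192 pairs that can be ranked at B3LYP/def2-SVP, the ranking at B3LYP-D3(BJ)/def2-SVP is the same in 170, reversed in 2 and too close to call in 20; this pair was itself counted for the class.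

If a further pair from the class is to be judged, the difference at B3LYP-D3(BJ)/def2-SVP can be put equal to the one at B3LYP/def2-SVP, a rule that is off by 1.3 kcal/mol or less eight times out of ten; in 170 of the 192 ranked pairs the lower member stays the same; single reaction energies are shifted at least twice as much, 7.4 kcal/mol against 0.7 kcal/mol in the median; the counts compare one setting with the other and give no verdict on either level.

Held against that rule, this pair's difference changes by 0.7 kcal/mol, within the rule's 1.3 kcal/mol; at B3LYP/def2-SVP no lower member can be named, while at B3LYP-D3(BJ)/def2-SVP the methyl member lies lower.

How often such an estimate holds was counted on some computed cases of the class; for further cases it may hold less often.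

On the same geometries the more reliable ωB97M-V/def2-TZVP gives reaction energies of -80.5 kcal/mol for the methyl member and -78.2 kcal/mol for the hydrogen member.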